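Here is the step as drawn, and I want you to read it slowly: `[F-:8].C[N+:4](C)(Cc1ccc(C#N)cc1)[CH3:2]>>[F:8][CH3:2].C[N:4](C)Cc1ccc(C#N)cc1`. Begin on the left with N4. This nitrogen carries a formal positive charge and four carbon groups. One of them is C2, a methyl carbon with three hydrogens on it. Two more are plain methyl groups, and they stay on N4 on both sides. The fourth is a methylene that links N4 to a benzene ring, and the ring has a cyano group para to that methylene. Now look at F8: a lone fluoride anion with a formal negative charge. Next, compare the two sides atom by atom. On the right you find `[CH3:2][F:8]`, where F8 is bonded to C2, and `C[N:4](C)Cc1ccc(C#N)cc1`, a neutral amine in which N4 holds the two methyl groups and the methylene. You can name the changes yourself: F8-C2 forms and C2-N4 breaks, and C2 is the atom these two bonds share.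

The step drawn here, read from left to right, is a bimolecular nucleophilic substitution at an onium salt by an anion.

That much comes from the drawing. The heights and the distances along the way belong to the calculation, and you need its conventions in hand. The level here is B3LYP-D3(BJ)/ma-def2-SVP (with p functions on hydrogen) in a conductor-like polarizable continuum model of acetonitrile and the kind of energy electronic energy, save where another is named; a barrier is measured from the complex of the two partners; the geometries were optimised in that medium too. Bond orders are Wiberg bond orders in the IAO basis and charges are IAO charges.

Now walk the path from the reactant end, with your eye on F8, C2 and N4. How do those three atoms stand on the way up? 48% into the stretch of the path in which the bonds change, the electronic energy at B3LYP-D3(BJ)/ma-def2-SVP (with p functions on hydrogen) in a conductor-like polarizable continuum model of acetonitrile stands at 27.4 kcal/mol above the complex of the two partners; F8-C2 is 1.89 Å long (bond order 0.35), C2-N4 is 1.99 Å long (0.48).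

Where does the transition state lie? The transition state lies at 54% of the stretch of the path in which the bonds change.

How high is it? The calculation finds a 27.9 kcal/mol barrier in electronic energy above the complex of the two partners at B3LYP-D3(BJ)/ma-def2-SVP (with p functions on hydrogen) in a conductor-like polarizable continuum model of acetonitrile. Beside that goes a 28.3 kcal/mol barrier in electronic energy above the complex of the two partners at ωB97M-V/def2-TZVP//B3LYP-D3(BJ)/ma-def2-SVP (with p functions on hydrogen) in a conductor-like polarizable continuum model of acetonitrile.

And how do you classify that transition state? Early or late is judged here by the bond orders: on average the two forming and breaking bonds have come 52% of their way at the transition state (early under 40%, late over 60%), which makes it central; the place on the way, in per cent of the stretch, is a second measure. Along the path the bonds change in one stage.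

Keep going towards the product side and return to C2. What do F8-C2 and C2-N4 look like at the close of the stretch? 99% into the stretch of the path in which the bonds change, the electronic energy at B3LYP-D3(BJ)/ma-def2-SVP (with p functions on hydrogen) in a conductor-like polarizable continuum model of acetonitrile stands at 15.3 kcal/mol above the complex of the two partners; F8-C2 is 1.43 Å long (bond order 0.80), C2-N4 is 2.45 Å long (0.07). At 99% of that stretch the path is not yet at its end: the energy there lies 4.6 kcal/mol above the minimum at the product end of the path. Next comes a reaction energy in electronic energy between the minima at the two ends of the path at B3LYP-D3(BJ)/ma-def2-SVP (with p functions on hydrogen) in a conductor-like polarizable continuum model of acetonitrile that comes to 10.7 kcal/mol.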